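In `COC(=O)[C:4]#[N+:6][S-:2].CCC[C:1]#[N:7]>>CCC[c:1]1[s:2][n:6][c:4](C(=O)OC)[n:7]1`, the bonds that have to be made are C4-N7 and S2-C1. As drawn, from left to right, this step is a 1,3-dipolar cycloaddition of a nitrile sulfide to a cyano group. The nitrile sulfide `COC(=O)[C:4]#[N+:6][S-:2]` offers a chain of three reacting atoms: C4, triply bonded to N6, with S2 on N6 at the end of the chain. C4 bears the methyl ester group, N6 carries a positive formal charge and S2 a negative one. Its partner `CCC[C:1]#[N:7]` offers the cyano group, C1 triply bonded to N7, with a propyl chain on C1. The new bond C4-N7 joins the carbon end of the nitrile sulfide to the nitrogen of the cyano group, and the new bond S2-C1 joins its sulfur end to the cyano carbon. No bond is drawn as breaking: the triple bonds C4-N6 and N7-C1 of the reactants stand as ring bonds in the product. The product `CCC[c:1]1[n:7][c:4](C(=O)OC)[n:6][s:2]1` is a neutral five-membered ring of one sulfur, two nitrogen and two carbon atoms. In it, C1 bears the propyl chain and C4 the ester group. Barriers from the separated molecules, in electronic energy, in the gas phase, on geometries optimised at B3LYP-D3(BJ)/def2-SVP. At B3LYP-D3(BJ)/def2-SVP this step's barrier is 4.6 kcal/mol, at B3LYP-D3(BJ)/def2-TZVP 7.6 kcal/mol: a move by +3.0 kcal/mol. In its class, 38 steps computed alike, the same change comes to +3.0 kcal/mol in the median and to between +2.2 kcal/mol and +3.5 kcal/mol in eight of ten: this step lies inside that span. The barrier at B3LYP-D3(BJ)/def2-TZVP of a next step computed alike is estimated by its barrier at B3LYP-D3(BJ)/def2-SVP with the class's median added, give or take 0.8 kcal/mol: eight of ten or more of the counted steps lay inside. If nothing is added, this step's barrier at B3LYP-D3(BJ)/def2-SVP is 3.0 kcal/mol off the one at B3LYP-D3(BJ)/def2-TZVP; after the median is added the sum, 7.6 kcal/mol, stands 0.0 kcal/mol away, within the allowance. The 38 steps counted do not include this step.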